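The bonds to make and break can be read straight off the drawing, `C[N:5](C)[C:6][CH2:3]C1CCCC1>>C[N:5](C)/[CH:6]=[CH:3]\C1CCCC1`: H3-C6 forms and H3-C3 breaks. As drawn, from left to right, this step is a 1,2-shift of hydrogen in a singlet carbene. On the left, C6 is bonded to the dimethylamino nitrogen N5 and to C3, and it has no hydrogen of its own. C3 is a methylene carbon: it holds two hydrogens, one of them H3, and the five-membered carbon ring. On the right, the former H3 is bonded to C6, C3 keeps one hydrogen and the ring, and C3-C6 rises to a double bond. Nothing is added and nothing leaves: the atoms on the left are the atoms on the right, so one molecule goes in and one comes out.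

As somebody who plans syntheses, I want a number for this step, and I want to know how much that number depends on the method behind it. The calculation located the saddle point and the minima on both sides at B3LYP-D3(BJ)/def2-SVP. Every other level below is a single point on those same geometries. How high is the barrier at the level of the geometry? What does each other level do to it? And what becomes of the reaction energy from one level to the next?

Unless something else is named, an energy here is an electronic energy at B3LYP-D3(BJ)/def2-SVP in the gas phase, and a barrier is counted from the reactant at its lowest located minimum. The shifts come before the barriers, one functional after another. A new functional on the basis set of the geometry is the natural place to begin. In electronic energy in the gas phase, the change from B3LYP-D3(BJ)/def2-SVP to PBE0-D3(BJ)/def2-SVP//B3LYP-D3(BJ)/def2-SVP lowers the barrier, counted from the reactant at its lowest located minimum, by 2.0 kcal/mol. Now that functional stays and the basis set is swapped. In electronic energy in the gas phase, the change from B3LYP-D3(BJ)/def2-SVP to PBE0-D3(BJ)/def2-TZVP//B3LYP-D3(BJ)/def2-SVP moves the barrier, counted from the reactant at its lowest located minimum, by 0.8 kcal/mol, which counts as about the same. A different functional on the basis set of the geometry comes next. In electronic energy in the gas phase, the change from B3LYP-D3(BJ)/def2-SVP to ωB97X-D/def2-SVP//B3LYP-D3(BJ)/def2-SVP moves the barrier, counted from the reactant at its lowest located minimum, by 0.0 kcal/mol, which counts as about the same. The level after that brings another functional and the second basis set at once. In electronic energy in the gas phase, the change from B3LYP-D3(BJ)/def2-SVP to ωB97M-V/def2-TZVP//B3LYP-D3(BJ)/def2-SVP raises the barrier, counted from the reactant at its lowest located minimum, by 2.3 kcal/mol. The remaining level has a functional and a basis set of its own. In electronic energy in the gas phase, the change from B3LYP-D3(BJ)/def2-SVP to M06-2X/6-31G(d)//B3LYP-D3(BJ)/def2-SVP raises the barrier, counted from the reactant at its lowest located minimum, by 3.2 kcal/mol.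

How high, then, is the barrier in each case? The calculation starts with a 31.9 kcal/mol barrier in electronic energy above the reactant at its lowest located minimum at B3LYP-D3(BJ)/def2-SVP in the gas phase. Next comes a 29.9 kcal/mol barrier in electronic energy above the reactant at its lowest located minimum at PBE0-D3(BJ)/def2-SVP//B3LYP-D3(BJ)/def2-SVP in the gas phase, and beside it stands a 31.1 kcal/mol barrier in electronic energy above the reactant at its lowest located minimum at PBE0-D3(BJ)/def2-TZVP//B3LYP-D3(BJ)/def2-SVP in the gas phase. The following pair is a 31.9 kcal/mol barrier in electronic energy above the reactant at its lowest located minimum at ωB97X-D/def2-SVP//B3LYP-D3(BJ)/def2-SVP in the gas phase and a 34.2 kcal/mol barrier in electronic energy above the reactant at its lowest located minimum at ωB97M-V/def2-TZVP//B3LYP-D3(BJ)/def2-SVP in the gas phase. The list closes with a 35.1 kcal/mol barrier in electronic energy above the reactant at its lowest located minimum at M06-2X/6-31G(d)//B3LYP-D3(BJ)/def2-SVP in the gas phase.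

Now the reaction energies, with the levels in the same order. The calculation starts with a reaction energy in electronic energy between the separate, relaxed molecules of the two sides at B3LYP-D3(BJ)/def2-SVP in the gas phase that comes to -30.7 kcal/mol. Next comes a reaction energy in electronic energy between the separate, relaxed molecules of the two sides at PBE0-D3(BJ)/def2-SVP//B3LYP-D3(BJ)/def2-SVP in the gas phase that comes to -31.1 kcal/mol, and beside it stands a reaction energy in electronic energy between the separate, relaxed molecules of the two sides at PBE0-D3(BJ)/def2-TZVP//B3LYP-D3(BJ)/def2-SVP in the gas phase that comes to -29.7 kcal/mol. The following pair is a reaction energy in electronic energy between the separate, relaxed molecules of the two sides at ωB97X-D/def2-SVP//B3LYP-D3(BJ)/def2-SVP in the gas phase that comes to -29.7 kcal/mol and a reaction energy in electronic energy between the separate, relaxed molecules of the two sides at ωB97M-V/def2-TZVP//B3LYP-D3(BJ)/def2-SVP in the gas phase that comes to -26.5 kcal/mol. The list closes with a reaction energy in electronic energy between the separate, relaxed molecules of the two sides at M06-2X/6-31G(d)//B3LYP-D3(BJ)/def2-SVP in the gas phase that comes to -28.6 kcal/mol.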